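`C[C:7](C)=[S+:4][O-:3].CC/[CH:8]=[CH:6]/C=O>>CC[C@@H:8]1[O:3][S:4][C:7](C)(C)[C@H:6]1C=O`

`C[C:7](C)=[S+:4][O-:3].O=C/[CH:6]=[CH:8]/c1ccco1>>C[C:7]1(C)[S:4][O:3][C@@H:8](c2ccco2)[C@@H:6]1C=O`

One class holds both reactions shown: taken from left to right as drawn, either one is a 1,3-dipolar cycloaddition of a sulfine (a thiocarbonyl oxide) to an alkene.

One group separates the two drawings: C8 carries an ethyl group in the ethyl member and a 2-furyl group in the 2-furyl member. On the left-hand side of each reaction stand two molecules. One is the same in both: a sulfine whose carbon C7 bears two methyl groups and is double-bonded to S4, with a positive charge on S4 and a negative charge on O3. The other is an alkene with the double bond C6-C8, a formyl group on C6 and the changed group on C8. On the right-hand side stands one uncharged molecule, built around a ring of five atoms: O3, S4, C7, C6 and C8. Two bonds are new there, C7-C6 and O3-C8. The C7-S4 double bond drops to a single bond, and the C6-C8 double bond drops to a single bond. The changed group sits directly on C8, an atom whose bonds change. On the left-hand side that atom is an alkene carbon; on the right-hand side it is the ring carbon bonded to O3 and C6.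

Reactants and products keep the structures optimised at B3LYP-D3(BJ)/def2-SVP, where their harmonic frequencies are computed as well; two reaction energies within 1.0 kcal/mol of each other are too close to call; otherwise the more negative one is named as the lower; the level B3LYP-D3(BJ)/def2-SVP and the gas phase are common to the four reaction energies; either member's reaction energy is a difference between the separate, relaxed molecules of the two sides: right-hand side less left-hand side; the conditions behind a free energy are an ideal gas at 1 atm for each molecule, and 298.15 K; a product that is one molecule has less free motion than the two reactants had, and only the free energy counts that loss of entropy.

In electronic energy, -33.9 kcal/mol is computed as the reaction energy of the ethyl member, -26.2 kcal/mol as that of the 2-furyl member; the ethyl member's reaction energy is the lower of the two, by 7.7 kcal/mol.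

For the reaction energy in free energy the calculation returns -15.6 kcal/mol for the ethyl member and -8.5 kcal/mol for the 2-furyl member; the ethyl member's reaction energy is the lower of the two, by 7.1 kcal/mol.

Run the 2-furyl member's reaction forwards and the ethyl member's backwards, on paper: the energy of that exchange is the 2-furyl member's reaction energy less the ethyl member's.

The shifts from electronic energy to free energy are +18.3 kcal/mol (the ethyl member) and +17.7 kcal/mol (the 2-furyl member); the difference reads +7.7 kcal/mol in electronic energy and +7.1 kcal/mol in free energy and so changes by 0.6 kcal/mol.

For 480 pairs from 376 reactions of the class, this change of the kind of energy shifts a reaction energy by 18.6 kcal/mol and the difference within a pair by 0.5 kcal/mol, median sizes; in eight pairs out of ten the difference changes by at most 1.0 kcal/mol; 374 pairs can be ranked in electronic energy, and in free energy the ranking is unchanged in 337, reversed in none and lost, as too close, in 37; this pair is part of that count.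

On a further pair from this class, the difference in electronic energy is kept as the estimate in free energy, with 1.0 kcal/mol either way covering eight cases out of ten; the ranking is kept in 337 of 374 ranked pairs; the 0.5 kcal/mol of a difference compares with 18.6 kcal/mol for a reaction energy on its own: at least double; the counts compare one setting with the other and give no verdict on the harmonic treatment.

The rule, applied to this pair, misses by 0.6 kcal/mol, within the 1.0 kcal/mol allowed; the ethyl member stays the lower member, in electronic energy and in free energy.

How often such an estimate holds was counted on some computed cases of the class; for further cases it may hold less often.

Oxidised sulfur needs a larger basis than def2-SVP. B3LYP-D3(BJ)/def2-SVP puts the electronic reaction energies too low: on the same geometries ωB97M-V/def2-TZVP gives -27.8 kcal/mol for the ethyl member and -22.3 kcal/mol for the 2-furyl member.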